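The forecaster thought of a cyclic fragmentation on seeing `N#C[C@H:5]([C:6]#[CH:4])[CH2:1][OH:7]>>N#C[CH:5]1[CH:4]=[CH:6]1.[O:7]=[CH2:1]`. In the drawing, H7 leaves O7 for C6, C1-C5 breaks, and C5-C4 forms. C1 and O7 depart as `C=O`, and the three-membered ring of `N#C[CH:5]1[CH:4]=[CH:6]1` remains, with the cyano group on C5.

How high should such a step climb? The forecaster reasoned that a carbon-carbon single bond would be costly to break in this cyclic way. It argued that C5-C4 would have to form across a linear alkyne and bend it sharply toward the small ring. It thought that the cost of that ring would be largely present at the transition state. The cyano group might lower the cost slightly. The forecaster concluded that the barrier would lie well above that of an ordinary step of this cyclic type.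

What should the transition state look like? The forecaster assumed a strongly uphill step, so the structure should resemble the products. C1-C5 should be well stretched and O7-H7 clearly elongated. H7 should already be partly bonded to C6, and the alkyne should be noticeably bent. The forecaster concluded that the transition state would be late.

Now the lengths, beginning at the hydroxyl group. In the optimised structures the calculation has O7-H7 at 0.97 Å at the reactant end of the path and O7-H7 at 1.53 Å at the transition state. The forecast of 1.30 Å for O7-H7 came out 0.23 Å too short.

The carbon-carbon bond that breaks comes next, with C1-C5 at 1.56 Å at the reactant end of the path and C1-C5 at 1.99 Å at the transition state. The forecast of 2.15 Å for C1-C5 came out 0.16 Å too long.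

What of the two new bonds? The saddle point shows C6-H7 at 1.17 Å and C5-C4 at 2.25 Å. The path carries them on to C6-H7 at 1.08 Å at the product end of the path and C5-C4 at 1.51 Å.

How far has each bond come in its own change? Charges are IAO charges and bond orders are Wiberg bond orders in the IAO basis, at B3LYP-D3(BJ)/def2-SVP. On the two bonds to the moving hydrogen, O7-H7 has made 77% of its change in bond order at the transition state, and C6-H7 has made 74% of its change in bond order. Among the bonds between heavy atoms, C1-C5 has made 47% of its change in bond order, and C5-C4 has made 36% of its change in bond order. The four forming and breaking bonds have made 59% of their change in bond order on average, with a synchronicity of 0.81 at the transition state. The blind forecast that the transition state would be late does not hold: the saddle point is central.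

Which motion carries the system across the saddle point? The structure has a single imaginary frequency of 696i cm-1. O7-H7 makes up 58% of the stretching of the four forming and breaking bonds in the imaginary mode, and C1-C5 makes up 23% of the stretching of the four forming and breaking bonds in the imaginary mode. The path runs in one stage.

Where does the charge shift? H7 carries 0.35 e on H7 at the reactant end of the path and 0.21 e on H7 at the transition state. The alkyne end C4 has -0.20 e on C4 at the reactant end of the path and -0.04 e on C4 at the transition state.

What remains is the height of the climb. Energies are given in electronic energy at ωB97M-V/def2-TZVP//B3LYP-D3(BJ)/def2-SVP in the gas phase, unless something else is named, and a barrier is counted from the minimum at the reactant end of the path. The step as a whole comes with a 27.1 kcal/mol reaction energy in electronic energy between the minima at the two ends of the path at ωB97M-V/def2-TZVP//B3LYP-D3(BJ)/def2-SVP in the gas phase. On the geometries optimised at B3LYP-D3(BJ)/def2-SVP, the saddle point's and those of the minima on both sides, the barrier in electronic energy above the minimum at the reactant end of the path in the gas phase comes to 73.7 kcal/mol at B3LYP-D3(BJ)/def2-SVP, 84.8 kcal/mol at M06-2X/def2-TZVP and 83.2 kcal/mol at ωB97M-V/def2-TZVP. The blind forecast of 65.0 kcal/mol for the barrier in electronic energy above the minimum at the reactant end of the path at ωB97M-V/def2-TZVP//B3LYP-D3(BJ)/def2-SVP in the gas phase came out 18.2 kcal/mol too low.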